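What happens at the reacting atoms in `C=[CH:5][NH:3]C.N/[N:6]=[CH:1]/N>>C=[CH:5][N:6](N)[CH:1](N)[NH:3]C`? In `C=[CH:5][NH:3]C`, N3 bears a methyl group and a hydrogen and is bonded to C5, the inner carbon of a vinyl group; C5 bears one hydrogen and is joined to the methylene end of that group. In `N/[N:6]=[CH:1]/N`, C1 and N6 are joined by a double bond, C1 bears an amino group and a hydrogen, and N6 bears an amino group. In this step two carbon-nitrogen bonds form, a carbon-nitrogen bond breaks and a carbon-nitrogen double bond becomes a single bond; the steps of its class, steps that start from two molecules, taken from a public data set and computed anew, all share this pattern of bonds between the same elements. The sorting looks at the changing bonds and at which of them share an atom, at nothing beyond in the molecules; the members hold up to 10 non-hydrogen atoms. The reacting atoms lie two in each molecule: N3 and C5 in the molecule with the methyl group, C1 and N6 in the molecule with the two amino groups. N3-C1 forms between the methyl-bearing nitrogen and the carbon of the double bond. C5-N6 forms between the inner vinyl carbon and the nitrogen of the double bond. N3-C5 breaks, and C1-N6 drops to a single bond. At the saddle point N3, C5, N6 and C1 form a ring of four atoms. In the product, `C=[CH:5][N:6](N)[CH:1](N)[NH:3]C`, N6 now bears the vinyl group, an amino group and C1, while C1 bears an amino group, a hydrogen, N3 and N6. The two barriers are taken from the separated molecules; one level serves throughout, B3LYP-D3(BJ)/def2-SVP in the gas phase, for geometries and harmonic frequencies too; in this class two molecules meet at the saddle point. Vibrations keep half a quantum each even at absolute zero: the zero-point energy; its change on the way to the saddle point goes into the barrier. This step's barrier is 61.5 kcal/mol in electronic energy and 62.5 kcal/mol with zero-point energy: a correction of +1.0 kcal/mol. 102 of this class's steps give a median correction of +1.2 kcal/mol; their middle four fifths span +0.1 kcal/mol to +1.9 kcal/mol; the step told here lies inside that range. With 1.2 kcal/mol added, the electronic barrier met the barrier with zero-point energy within 1.1 kcal/mol in at least four of five counted steps; the same serves for a further step of the class. Here: 61.5 kcal/mol plus 1.2 kcal/mol makes 62.7 kcal/mol, against 62.5 kcal/mol computed: 0.2 kcal/mol apart, inside the margin.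

How often such an estimate holds was counted on some computed cases of the class; for further cases it may hold less often.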